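`C/[N:5]=[CH:1]/[O:8][c:4]1ccc(Oc2ccccc2)cn1`

C4-N5 has to form and C4-O8 has to break: `C/[N:5]=[CH:1]/[O:8][c:4]1ccc(Oc2ccccc2)cn1>>C[N:5]([CH:1]=[O:8])[c:4]1ccc(Oc2ccccc2)cn1`. As drawn, from left to right, this step is a Chapman rearrangement. Read the two sides against each other. On the left, O8 joins the ring carbon C4 to C1, and N5, which carries the methyl group, is double-bonded to C1. On the right, N5 holds the methyl group, C1 and C4, and O8 sits on C1 alone. So the ring carbon trades its oxygen for a nitrogen, O8-C1 rises to a double bond and C1-N5 drops to a single bond. The ring with its phenoxy group comes through as drawn on both sides, and C1 keeps its hydrogen.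

Anyone planning this step wants a number for it. How high is the saddle point? Does that height stay put when the energy is counted another way? Does it stay put when another method is applied to the same structures? And where does the step end up?

Unless something else is named, an energy here is an electronic energy at ωB97M-V/def2-TZVP on geometries from B3LYP-D3(BJ)/def2-SVP in the gas phase and a barrier is counted from the reactant at its lowest located minimum. The step from `C/N=C/Oc1ccc(Oc2ccccc2)cn1` to `CN(C=O)c1ccc(Oc2ccccc2)cn1` carries a 40.1 kcal/mol barrier in electronic energy above the reactant at its lowest located minimum at ωB97M-V/def2-TZVP//B3LYP-D3(BJ)/def2-SVP in the gas phase.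

Now the corrections, one kind of energy at a time. Zero-point energy is the vibrational energy that a molecule keeps even in its lowest vibrational state. With that term in place, the step carries a 38.5 kcal/mol barrier in electronic energy with zero-point energy above the reactant at its lowest located minimum at ωB97M-V/def2-TZVP//B3LYP-D3(BJ)/def2-SVP in the gas phase. Counted as a shift, going from electronic energy to electronic energy with zero-point energy at B3LYP-D3(BJ)/def2-SVP in the gas phase lowers the barrier, counted from the reactant at its lowest located minimum, by 1.6 kcal/mol.

Enthalpy is the next kind, and the step shows a 38.4 kcal/mol barrier in enthalpy above the reactant at its lowest located minimum at ωB97M-V/def2-TZVP//B3LYP-D3(BJ)/def2-SVP in the gas phase. As a shift, going from electronic energy to enthalpy at B3LYP-D3(BJ)/def2-SVP in the gas phase lowers the barrier, counted from the reactant at its lowest located minimum, by 1.7 kcal/mol.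

Free energy comes next, where the treatment of the low modes and the standard state both enter. The harmonic treatment gives a 38.8 kcal/mol barrier in free energy (harmonic, 1 atm) above the reactant at its lowest located minimum at ωB97M-V/def2-TZVP//B3LYP-D3(BJ)/def2-SVP in the gas phase. As a shift, going from electronic energy to free energy (harmonic, 1 atm) at B3LYP-D3(BJ)/def2-SVP in the gas phase lowers the barrier, counted from the reactant at its lowest located minimum, by 1.3 kcal/mol. Changing the standard state alone gives a 38.8 kcal/mol barrier in free energy (harmonic, 1 M) above the reactant at its lowest located minimum at ωB97M-V/def2-TZVP//B3LYP-D3(BJ)/def2-SVP in the gas phase. Handling the low modes another way gives a 38.7 kcal/mol barrier in free energy (low modes after Grimme, 1 atm) above the reactant at its lowest located minimum at ωB97M-V/def2-TZVP//B3LYP-D3(BJ)/def2-SVP in the gas phase. With both choices made, the step carries a 38.7 kcal/mol barrier in free energy (low modes after Grimme, 1 M) above the reactant at its lowest located minimum at ωB97M-V/def2-TZVP//B3LYP-D3(BJ)/def2-SVP in the gas phase. Counted as a shift, going from electronic energy to free energy (low modes after Grimme, 1 M) at B3LYP-D3(BJ)/def2-SVP in the gas phase lowers the barrier, counted from the reactant at its lowest located minimum, by 1.4 kcal/mol.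

Now hold the structures fixed and swap the method. Level after level on the same structures (the saddle point and the minima on both sides, from B3LYP-D3(BJ)/def2-SVP), the barrier in electronic energy above the reactant at its lowest located minimum in the gas phase reads 40.5 kcal/mol at B3LYP-D3(BJ)/def2-SVP, 44.5 kcal/mol at M06-2X/6-31G(d), 40.2 kcal/mol at ωB97X-D/6-311+G(d,p) and 40.1 kcal/mol at ωB97M-V/def2-TZVP. With B3LYP-D3(BJ)/def2-SVP as the reference, M06-2X/6-31G(d)//B3LYP-D3(BJ)/def2-SVP gives a barrier, counted from the reactant at its lowest located minimum, that is 4.0 kcal/mol higher, in electronic energy in the gas phase. Next to that, with B3LYP-D3(BJ)/def2-SVP as the reference, ωB97X-D/6-311+G(d,p)//B3LYP-D3(BJ)/def2-SVP moves the barrier, counted from the reactant at its lowest located minimum, by no more than 0.3 kcal/mol, in electronic energy in the gas phase: the two values count as about the same.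

That leaves the far end of the path. The step ends with a reaction energy of -20.8 kcal/mol in electronic energy between the minima at the two ends of the path at ωB97M-V/def2-TZVP//B3LYP-D3(BJ)/def2-SVP in the gas phase. The calculation gives a reaction energy of -25.0 kcal/mol in electronic energy between the minima at the two ends of the path at B3LYP-D3(BJ)/def2-SVP in the gas phase.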